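Bonds to make in `C/[N:2]=[N+:1](\C)[N-:7]C.C1C[CH:6]=[CH:4]O1>>C[N:2]1[N:1](C)[N:7](C)[C@H:4]2OCC[C@@H:6]12`: N2-C6 and N7-C4. To give up: the double bonds C6-C4 and N2-N1, each of which drops to a single bond. As drawn, from left to right, this step is a 1,3-dipolar cycloaddition of an azimine to an alkene. Partner A is `C/[N:2]=[N+:1](\C)[N-:7]C`, which bears N1, N2 and N7, and partner B is `[CH:6]1=[CH:4]OCC1`, which bears C4 and C6. N1-N7 is drawn single on both sides, and I leave that bond to its bond order. In the drawing N1 carries the formal plus charge and N7 the formal minus charge; the product has neither. Each of N2, N1 and N7 bears a methyl group. C4 bears the ring oxygen, and C6 bears a ring methylene. N2, N1, N7, C4 and C6 end up in a new ring of five atoms, which shares C6-C4 with the oxygen ring.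

Open questions for later me: with oxygen on one alkene carbon and a methylene on the other, how do N7-C4 and N2-C6 compare at the saddle point? Which partner gives electrons? What does bending each partner cost?

The optimised saddle point is endo and has 2.15 Å for N2-C6 and 2.11 Å for N7-C4 at the transition state. For scale, the bonds finish as N2-C6 at 1.45 Å at the product end of the path and N7-C4 at 1.47 Å.

How far has each bond come? The bond orders are of Wiberg's kind, in the IAO basis and the charges are IAO charges, at B3LYP-D3(BJ)/def2-SVP. The new bonds stand at a bond order of 0.40 for N2-C6 at the transition state and a bond order of 0.39 for N7-C4. The three bonds that were there from the start carry a bond order of 1.40 for C6-C4, a bond order of 1.27 for N2-N1 and a bond order of 1.24 for N1-N7. N2-C6 has made 39% of its change in bond order, and N7-C4 has made 40% of its change in bond order. At the transition state, N7-C4 and N2-C6 are about equally far along. As for the place on the path, the saddle point is early, and along the path the bonds change in one stage.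

Which partner gives electrons? Partner B has given up 0.03 e of charge at the transition state, and partner A has taken up 0.03 e of charge at the transition state. On the orbital side, the gap from the HOMO of partner B to the LUMO of partner A at B3LYP-D3(BJ)/def2-SVP, 5.2 eV, is smaller than the gap from the HOMO of partner A to the LUMO of partner B at B3LYP-D3(BJ)/def2-SVP, 6.4 eV.

Now the energies. The setting, unless another is named: enthalpy, ωB97M-V/def2-TZVP//B3LYP-D3(BJ)/def2-SVP, the gas phase, with a barrier measured from the complex of the two partners. What does bending each partner into shape cost? The electronic distortion energy of partner A at B3LYP-D3(BJ)/def2-SVP in the gas phase, 20.4 kcal/mol, is larger than that of partner B, 12.0 kcal/mol. Once bent, the two partners have an electronic interaction energy of -15.2 kcal/mol between the two distorted partners at the transition state at B3LYP-D3(BJ)/def2-SVP in the gas phase.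

How high is the barrier? The calculation gives a 28.5 kcal/mol barrier in enthalpy above the complex of the two partners at ωB97M-V/def2-TZVP//B3LYP-D3(BJ)/def2-SVP in the gas phase. Where does the step end? It closes with a -24.5 kcal/mol reaction energy in enthalpy between the minima at the two ends of the path at ωB97M-V/def2-TZVP//B3LYP-D3(BJ)/def2-SVP in the gas phase.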